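`[CH:8]#[N+:1][O-:6].C[C:2](C(F)(F)F)=[O:7]>>C[C@@:2]1(C(F)(F)F)[O:6][N:1]=[CH:8][O:7]1`

`C[C:8]#[N+:1][O-:6].C[C:2](C(F)(F)F)=[O:7]>>C[C:8]1=[N:1][O:6][C@@:2](C)(C(F)(F)F)[O:7]1`

As drawn, from left to right, either reaction is a 1,3-dipolar cycloaddition of a nitrile oxide to a carbonyl group.

The hydrogen member and the methyl member share the same ketone and the same set of reacting atoms. The ketone carries a methyl group and a trifluoromethyl group on its carbonyl carbon C2, and O7 is its carbonyl oxygen. The nitrile oxide is a chain of three atoms, C8, N1 and O6, with a triple bond C8-N1, a formal positive charge on N1 and a formal negative charge on O6. In both members two bonds form: C8-O7 joins the end carbon of the dipole to the carbonyl oxygen, and O6-C2 joins the dipole's oxygen to the carbonyl carbon. No pair of bonded atoms comes apart as drawn. O7-C2 drops to a single bond, and C8-N1 is drawn as a double bond in the product. The one group that is changed stands on C8: a hydrogen atom in the hydrogen member, a methyl group in the methyl member. It sits directly on an atom at which a new bond forms. Each product is a neutral five-membered ring of C2, O6, N1, C8 and O7, in which C2 is a stereocentre bearing the methyl and trifluoromethyl groups.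

All barriers here are electronic energies in the gas phase; the zero of both barriers is the separated molecules; two barriers that lie 1.0 kcal/mol or less apart count as too close to call; one set of geometries, from B3LYP-D3(BJ)/def2-SVP, serves both levels.

At B3LYP/def2-SVP the calculation gives 15.1 kcal/mol for the hydrogen member and 10.7 kcal/mol for the methyl member; between the two lies a gap of 4.4 kcal/mol, the methyl member being the lower.

At B3LYP-D3(BJ)/def2-SVP, the hydrogen member has a barrier of 10.3 kcal/mol and the methyl member one of 5.3 kcal/mol; between the two lies a gap of 5.0 kcal/mol, the methyl member being the lower.

Between B3LYP/def2-SVP and B3LYP-D3(BJ)/def2-SVP the two barriers move by -4.8 kcal/mol (the hydrogen member) and -5.4 kcal/mol (the methyl member); the methyl member's barrier less the hydrogen member's makes a gap of -4.4 kcal/mol before the change and of -5.0 kcal/mol after, a move of 0.6 kcal/mol.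

With 38 pairs of 39 reactions of this class counted, a barrier's move has a median size of 5.0 kcal/mol, a gap's move one of 0.8 kcal/mol, and eight of ten gaps move by no more than 1.0 kcal/mol; among the 30 pairs with a called gap at B3LYP/def2-SVP the order is the same at B3LYP-D3(BJ)/def2-SVP for 29, the other way round for none and too close to call for 1; this pair is one of those counted.

If a further pair of this class is in question, carry the gap over from B3LYP/def2-SVP to B3LYP-D3(BJ)/def2-SVP unchanged and allow 1.0 kcal/mol, which covers eight cases of ten; the barriers themselves move at least twice as far: 5.0 kcal/mol in the median against 0.8 kcal/mol; what is counted is how the change of level carries through a pair, not the error of either level.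

Worked on this pair: a move of 0.6 kcal/mol, within the 1.0 kcal/mol that eight of ten keep; and the order stands: the lower barrier is the methyl member's at B3LYP/def2-SVP and at B3LYP-D3(BJ)/def2-SVP.

How often such an estimate holds was counted on some computed cases of the class; for further cases it may hold less often.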